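At the reactant end of the path stand the two partners of this reaction: `Fc1cccc([C:5]#[N+:4][O-:2])c1.C[C:8]#[C:6]C(F)(F)F>>C[c:8]1[c:5](-c2cccc(F)c2)[n:4][o:2][c:6]1C(F)(F)F`. One partner is `Fc1cccc([C:5]#[N+:4][O-:2])c1`. Its C5 carries a benzene ring with a fluorine on it and is triply bonded to N4, while N4 holds the positive formal charge and O2 the negative one. The other partner is `C[C:8]#[C:6]C(F)(F)F`, where a triple bond joins C8, which carries a methyl group, to C6, which carries the trifluoromethyl group. The step drawn here, read from left to right, is a 1,3-dipolar cycloaddition of a nitrile oxide to an alkyne.

Two bonds form, C5-C8 and O2-C6. They link the two ends of the chain of C5, N4 and O2 to the two carbons of the triple bond, so a ring closes. The chain supplies three ring atoms and the alkyne supplies two. The product, `C[c:8]1[c:5](-c2cccc(F)c2)[n:4][o:2][c:6]1C(F)(F)F`, has a ring of five atoms, with the benzene ring on C5, the methyl group on C8 and the trifluoromethyl group on C6. N4-O2, C5-N4 and C8-C6 are ring bonds already drawn in the partners.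

The atoms to look at are C5 and C8, then O2 and C6. Unless something else is named, an energy here is an electronic energy at B3LYP-D3(BJ)/def2-SVP in the gas phase and a barrier is counted from the complex of the two partners. Likewise, by bond order is meant the Wiberg bond order in the IAO basis, by charge the IAO charge. How do these atoms stand near the start of the stretch? At 4% of the stretch of the path in which the bonds change, the electronic energy at B3LYP-D3(BJ)/def2-SVP in the gas phase is 14.5 kcal/mol above the complex of the two partners, with C5-C8 at 2.54 Å (bond order 0.07), O2-C6 at 2.43 Å (0.07).

Where does the transition state lie? The transition state lies at 27% of the stretch of the path in which the bonds change.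

How high is the climb to it? The calculation arrives at a barrier of 18.8 kcal/mol at B3LYP-D3(BJ)/def2-SVP in the gas phase, in electronic energy, above the complex of the two partners. Beside it stands a barrier of 19.8 kcal/mol at ωB97M-V/def2-TZVP//B3LYP-D3(BJ)/def2-SVP in the gas phase, in electronic energy, above the complex of the two partners.

How far have the two forming bonds come at that saddle point, measured by bond order? At the transition state the two forming bonds stand, on average, at 20% of their change in bond order; under 40% counts as early and over 60% as late, so it is early; the per cent of the stretch measures something else, the place on the way. Along the path the bonds change in one stage.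

What do C5, C8, O2 and C6 look like at the top of the climb? At 27% of the stretch of the path in which the bonds change, the electronic energy at B3LYP-D3(BJ)/def2-SVP in the gas phase is 18.8 kcal/mol above the complex of the two partners, with C5-C8 at 2.26 Å (bond order 0.25), O2-C6 at 2.23 Å (0.22).

From the point at 27% of that stretch the energy has 89.6 kcal/mol yet to fall to the minimum at the product end of the path. The step has a reaction energy of -70.8 kcal/mol at B3LYP-D3(BJ)/def2-SVP in the gas phase, in electronic energy, between the minima at the two ends of the path.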